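The drawing `c1cc([O-])cc(/C=N/NC(=O)c2c(C)[n+](on2)[O-:4])c1.C[CH2:3][Br:2]>>[O-]c1cc(/C=N/NC(c2no[n+](c2C)[O:4][CH2:3]C)=O)ccc1.[Br-:2]` sets out the groups around the reacting atoms. The substrate contains a five-membered ring of two carbons, two nitrogens and one oxygen. O4 carries a formal negative charge and sits on the positively charged nitrogen of that ring, whose other ring neighbours are the ring oxygen and the carbon bearing a methyl group. The substrate holds a second formally negative oxygen, on its benzene ring, and the bonds of that oxygen are the same on both sides of the drawing. In the bromoethane, C3 is a methylene carbon bonded to a methyl group and to Br2. The O4-C3 bond forms, the C3-Br2 bond breaks, and Br2 appears as bromide.

The change drawn is an SN2 attack on an alkyl halide by an anion.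

How high is the barrier of this step, and does one number answer that? In which kind of energy is it quoted, and from which zero?

Energies and coordinates rest on a neural network potential, OrbMol v2. Throughout, the measure is gas-phase electronic energy, from the separated molecules, if nothing else is said. The computation yields a barrier that comes to 34.7 kcal/mol above the isolated molecules, in electronic energy. A single starting conformer lies behind the barrier.

Now the kind of energy. Treating low modes after Grimme means that each vibration's entropy lies between that of a harmonic oscillator and that of a free rotor, the softer the vibration the closer to the rotor, while zero-point energy and enthalpy stay harmonic. In free energy (Grimme's treatment of low modes, 298 K, 1 atm), the barrier counted from the isolated molecules lies 12.8 kcal/mol above its value in electronic energy. The same saddle point carries a barrier that comes to 47.5 kcal/mol above the separate molecules, in free energy.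

From where is the barrier counted? The two partners also form a minimum of their own on the reactant side, and a count can begin there. The saddle point then shows a barrier that comes to 38.6 kcal/mol above the complex of the two partners, in electronic energy. The electronic barrier is 3.9 kcal/mol higher from the two partners' complex than from the isolated molecules. In the same count, free energy brings a barrier that comes to 39.4 kcal/mol above the complex of the two partners, in free energy. The potential approximates ωB97M-V/def2-TZVPD.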